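For the step `CO[CH:3]=[C:9]=O.CC(C)[CH:6]=[C:2]=O>>CO[C@@H:3]1[C:9](=O)[C@H:6](C(C)C)[C:2]1=O`, what barrier and what reaction energy does each level of theory give on the same optimised structures, and how far does each barrier differ from the barrier at the level of the optimisation?

Two bonds form, C3-C2 and C9-C6, and none breaks as drawn. C3-C9 drops to a single bond, and C6-C2 drops to a single bond. C3 and C9 come from the ketene with the methoxy group on C3, while C6 and C2 come from the ketene with the isopropyl group on C6. C9 and C2 each keep their oxygen as a carbonyl group. The product has a four-membered ring of C3, C9, C6 and C2, with the two carbonyl carbons opposite each other. The step drawn here, read from left to right, is a [2+2] cycloaddition of two ketenes to a cyclobutane-1,3-dione.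

The saddle point of this step and the minima on both sides were optimised at B3LYP-D3(BJ)/def2-SVP. Every other level below is a single point on those structures. Three questions are open. How high is the barrier at each level? What is the reaction energy at each level? By how much does each barrier differ from the barrier at the level of the optimisation?

Unless something else is named, an energy here is an electronic energy at B3LYP-D3(BJ)/def2-SVP in the gas phase, and a barrier is counted from the separated molecules. The reference for the comparison is a 9.3 kcal/mol barrier in electronic energy above the separated molecules at B3LYP-D3(BJ)/def2-SVP in the gas phase. The first of the single points yields a 13.8 kcal/mol barrier in electronic energy above the separated molecules at B3LYP/6-31G(d)//B3LYP-D3(BJ)/def2-SVP in the gas phase. Changing the functional while the basis set stays yields a 12.9 kcal/mol barrier in electronic energy above the separated molecules at M06-2X/6-31G(d)//B3LYP-D3(BJ)/def2-SVP in the gas phase. Keeping that functional and changing the basis set brings a 15.3 kcal/mol barrier in electronic energy above the separated molecules at M06-2X/def2-TZVP//B3LYP-D3(BJ)/def2-SVP in the gas phase. With that basis set and another functional, the calculation has a 14.8 kcal/mol barrier in electronic energy above the separated molecules at ωB97M-V/def2-TZVP//B3LYP-D3(BJ)/def2-SVP in the gas phase. A further functional on the same basis set completes the series with a 15.5 kcal/mol barrier in electronic energy above the separated molecules at ωB97X-D/def2-TZVP//B3LYP-D3(BJ)/def2-SVP in the gas phase.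

Now the reaction energies, taken in the same order of levels. The reference here is a -37.4 kcal/mol reaction energy in electronic energy between the separate, relaxed molecules of the two sides at B3LYP-D3(BJ)/def2-SVP in the gas phase. The first single point assigns the step a -32.0 kcal/mol reaction energy in electronic energy between the separate, relaxed molecules of the two sides at B3LYP/6-31G(d)//B3LYP-D3(BJ)/def2-SVP in the gas phase. The next entry in the series is a -41.1 kcal/mol reaction energy in electronic energy between the separate, relaxed molecules of the two sides at M06-2X/6-31G(d)//B3LYP-D3(BJ)/def2-SVP in the gas phase. Then comes a -33.1 kcal/mol reaction energy in electronic energy between the separate, relaxed molecules of the two sides at M06-2X/def2-TZVP//B3LYP-D3(BJ)/def2-SVP in the gas phase. The calculation continues with a -36.4 kcal/mol reaction energy in electronic energy between the separate, relaxed molecules of the two sides at ωB97M-V/def2-TZVP//B3LYP-D3(BJ)/def2-SVP in the gas phase. The series closes with a -35.8 kcal/mol reaction energy in electronic energy between the separate, relaxed molecules of the two sides at ωB97X-D/def2-TZVP//B3LYP-D3(BJ)/def2-SVP in the gas phase.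

That leaves the shifts of the barrier against the level of the optimisation, again in the same order. For the first single point, in electronic energy in the gas phase, the change from B3LYP-D3(BJ)/def2-SVP to B3LYP/6-31G(d)//B3LYP-D3(BJ)/def2-SVP raises the barrier, counted from the separated molecules, by 4.5 kcal/mol. For the second, in electronic energy in the gas phase, the change from B3LYP-D3(BJ)/def2-SVP to M06-2X/6-31G(d)//B3LYP-D3(BJ)/def2-SVP raises the barrier, counted from the separated molecules, by 3.6 kcal/mol. For the third, in electronic energy in the gas phase, the change from B3LYP-D3(BJ)/def2-SVP to M06-2X/def2-TZVP//B3LYP-D3(BJ)/def2-SVP raises the barrier, counted from the separated molecules, by 5.9 kcal/mol. For the fourth, in electronic energy in the gas phase, the change from B3LYP-D3(BJ)/def2-SVP to ωB97M-V/def2-TZVP//B3LYP-D3(BJ)/def2-SVP raises the barrier, counted from the separated molecules, by 5.4 kcal/mol. For the fifth, in electronic energy in the gas phase, the change from B3LYP-D3(BJ)/def2-SVP to ωB97X-D/def2-TZVP//B3LYP-D3(BJ)/def2-SVP raises the barrier, counted from the separated molecules, by 6.1 kcal/mol.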